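How high is the barrier for `C/[CH:7]=[CH:5]/[N:3](C)[C:9](=O)O>>C[CH:7]([C:9](=O)O)/[CH:5]=[N:3]/C`, and what does its transition state look like?

Let us take this slowly, and start with a forecaster who saw the structures, the bonds that change, the level and the medium, and no number from the calculation at all. So read the drawing as it could be read. On the left, the carboxyl carbon C9 is bonded to N3. N3 also carries a methyl group and is bonded to C5, and C5 is double-bonded to C7, which bears the other methyl group. On the right, C9 is bonded to C7 and C5 is double-bonded to N3. So C9-C7 forms and N3-C9 breaks, N3-C5 rises to a double bond, and C5-C7 drops to a single bond. Nothing leaves the molecule, and the reacting atoms N3, C5, C7 and C9 make up a ring of four atoms at the transition state.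

The forecaster reasoned that a concerted shift through such a ring should be electronically disfavored. It reasoned that the lone pair on N3 should push electron density toward C7 and lend some polar assistance. The forecaster argued that this help should bring the barrier somewhat below that of a purely pericyclic shift of an alkyl group. It also expected the stretching of N3-C9 to cost energy early. The forecaster concluded with one figure for the barrier. The forecaster pictured C9 roughly midway between N3 and C7, with both partial bonds long. It reasoned that the bond to nitrogen should be intrinsically shorter than the bond to carbon, so it guessed a shorter N3-C9 than C9-C7. The forecaster judged the reaction to be roughly thermoneutral, so it expected a central transition state.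

Now let us turn to the calculation. The level is B3LYP-D3(BJ)/def2-SVP in the gas phase and the energies are given in electronic energy, unless something else is named; a barrier is counted from the minimum at the reactant end of the path. The calculation locates a transition state with a single imaginary frequency of 613i cm-1, and the path has a single stage. Look at that mode for a moment: of the stretching of the two forming and breaking bonds in the imaginary mode, C9-C7 makes up 84%.

Now to the height of the climb. The reactant has to pass a 58.8 kcal/mol barrier in electronic energy above the minimum at the reactant end of the path at B3LYP-D3(BJ)/def2-SVP in the gas phase. The blind forecast of 40.0 kcal/mol for the barrier in electronic energy above the minimum at the reactant end of the path at B3LYP-D3(BJ)/def2-SVP in the gas phase lies 18.8 kcal/mol under the calculated value. For the step as a whole, the calculation has a 6.7 kcal/mol reaction energy in electronic energy between the minima at the two ends of the path at B3LYP-D3(BJ)/def2-SVP in the gas phase. At this level, the step is more uphill than the forecaster's guess of a roughly thermoneutral reaction.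

Next comes the geometry, beginning with the bond that breaks. The optimised structures have N3-C9 at 1.38 Å at the reactant end of the path and N3-C9 at 1.54 Å at the transition state. The forecast of 1.95 Å for N3-C9 is 0.41 Å longer than the calculated value. For the new bond, the path has C9-C7 at 1.52 Å at the product end of the path and C9-C7 at 1.96 Å at the transition state. The forecast of 2.15 Å for C9-C7 is 0.19 Å longer than the calculated value.

To ask how far each bond has come, we need one more definition: by bond order is meant the Wiberg bond order in the IAO basis, by charge the IAO charge. The bonds that form and break carry a C9-C7 bond order of 0.48 at the transition state and an N3-C9 bond order of 0.78. The other two bonds on our list show an N3-C5 bond order of 1.59 and a C5-C7 bond order of 1.22. Put as progress, C9-C7 has made 51% of its change in bond order, and N3-C9 has made 32% of its change in bond order. At the transition state, N3-C9 is less advanced than C9-C7. The two forming and breaking bonds have made 41% of their change in bond order on average at the transition state, and the calculation gives a synchronicity of 0.77 at the transition state. The blind forecast that the transition state would be central holds: this is a central transition state.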